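Three bonds are in play in `COc1cccc([C:6]#[CH:7])c1.C1CO[BH:1]O1>>COc1cccc([C:6](=[CH2:7])[B:1]2OCCO2)c1`: C6-B1 forms, C7-H1 forms, and B1-H1 breaks. The step drawn here, read from left to right, is a hydroboration of an alkyne by a free monomeric borane, boron and hydrogen adding to one side over four centres. Partner A is `[CH:7]#[C:6]c1cccc(OC)c1`, which bears C6 and C7, and partner B is `[BH:1]1OCCO1`, which bears B1 and H1.

What sits on these atoms? C6 carries a benzene ring with a methoxy group on it, and C7 carries one hydrogen of its own. Partner B is a five-membered ring of boron, two oxygens and two carbons. B1 bears H1 as its one substituent outside that ring.

That leaves you with three questions. Which partner gives electrons to the other? Do the two new bonds grow at one pace, or does one run ahead? And does an intermediate come in between?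

Take the electrons with the frontier orbitals: the gap from the HOMO of partner A to the LUMO of partner B at B3LYP-D3(BJ)/def2-SVP, 7.0 eV, is larger than the gap from the HOMO of partner B to the LUMO of partner A at B3LYP-D3(BJ)/def2-SVP, 6.7 eV. By bond order is meant the Wiberg bond order in the IAO basis, by charge the IAO charge, at B3LYP-D3(BJ)/def2-SVP. For the carbon that receives H1, the calculation has a charge of -0.21 e on C7 at the reactant end of the path, and then a charge of -0.08 e on C7 at the transition state. On the boron side you find a charge of 0.36 e on B1 at the reactant end of the path, and then a charge of 0.34 e on B1 at the transition state.

Now go to the saddle point, which has a single imaginary frequency of 670i cm-1. The optimised structure there has lengths of 1.77 Å for C6-B1 and 1.65 Å for C7-H1 and 1.28 Å for B1-H1 at the transition state. Compare that with B1-H1 measuring 1.20 Å at the reactant end of the path. The new bonds finish as C6-B1 measuring 1.56 Å at the product end of the path and C7-H1 measuring 1.09 Å.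

Which new bond has come further? At the transition state, C7-H1 is less advanced than C6-B1, because the bond order of C6-B1 at the transition state, 0.51, is larger than that of C7-H1, 0.19. In terms of progress, C6-B1 stands at 52% of its change in bond order at the transition state, and C7-H1 stands at 20% of its change in bond order. What about the breaking bond? B1-H1 stands at 34% of its change in bond order. And the link between the two carbons, triple in partner A and double in the product? The saddle point has C6-C7 with a bond order of 2.14 at the transition state.

Where does the structure lie between the two ends? On average the three forming and breaking bonds stand at 35% of their change in bond order, and the transition state is early. What moves in the imaginary mode? Of the stretching of the three forming and breaking bonds in the imaginary mode, C7-H1 makes up 80%. As for an intermediate, the path has a single stage, with a synchronicity of 0.77 at the transition state.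

How high is the climb? The setting, unless another is named: enthalpy, ωB97M-V/def2-TZVP//B3LYP-D3(BJ)/def2-SVP, the gas phase, with a barrier measured from the separated molecules. The calculation gives a barrier of 32.9 kcal/mol at ωB97M-V/def2-TZVP//B3LYP-D3(BJ)/def2-SVP in the gas phase, in enthalpy, above the separated molecules. And where does the step end? It comes out with a -44.5 kcal/mol reaction energy at ωB97M-V/def2-TZVP//B3LYP-D3(BJ)/def2-SVP in the gas phase, in enthalpy, between the separate, relaxed molecules of the two sides.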